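`C[N:3]=[C:5]=O.C[CH2:6][N:7]=O`

Bond bookkeeping to start: C6-C5 forms, N7-N3 forms, C6-N7 breaks. Apart from N3-C5 going from double to single, that is the whole step as drawn, `C[N:3]=[C:5]=O.C[CH2:6][N:7]=O>>C[N:3]([C:5](=O)[CH2:6]C)[N:7]=O`.

The two starting molecules are `C[N:3]=[C:5]=O` and `C[CH2:6][N:7]=O`. In the isocyanate, N3 carries a methyl group and is doubly bonded to C5, which is also doubly bonded to oxygen. In the nitroso compound, the methylene carbon C6 sits between a methyl group and N7, and N7 is doubly bonded to its own oxygen. The product is `C[N:3]([C:5](=O)[CH2:6]C)[N:7]=O`. Reading it against the reactants: the ethyl group has left N7 and now hangs on the carbonyl carbon C5, while the nitroso nitrogen N7 has been handed to N3. N3-C5 drops to a single bond in the drawn structures. So the N3-C5 unit has been slipped into what used to be the C6-N7 link.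

At the saddle point the reacting atoms N3, C5, C6 and N7 form a ring of four atoms. All three bond events belong to this same step.

Convention for everything below, noted once for later: the level is B3LYP-D3(BJ)/def2-SVP in the gas phase and the energies are given in electronic energy, unless something else is named; a barrier is counted from the separated molecules. The saddle point and the minima on both sides were optimised there, and every other level is a single point on those structures.

Questions for myself. How high is the barrier of this four-atom exchange? How far does the number differ when the level is changed while the structures are kept?

Shifts come before absolute values. Same basis set, dispersion term left out: going from B3LYP-D3(BJ)/def2-SVP to B3LYP/def2-SVP//B3LYP-D3(BJ)/def2-SVP, in electronic energy in the gas phase, raises the barrier, counted from the separated molecules, by 5.4 kcal/mol. Next level in my list: going from B3LYP-D3(BJ)/def2-SVP to M06-2X/def2-TZVP//B3LYP-D3(BJ)/def2-SVP, in electronic energy in the gas phase, raises the barrier, counted from the separated molecules, by 13.7 kcal/mol. And the remaining one: going from B3LYP-D3(BJ)/def2-SVP to ωB97M-V/def2-TZVP//B3LYP-D3(BJ)/def2-SVP, in electronic energy in the gas phase, raises the barrier, counted from the separated molecules, by 11.8 kcal/mol.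

Now the barriers themselves, same order of levels, to copy whenever I quote this step: keeping the structures of the saddle point and of the minima on both sides as B3LYP-D3(BJ)/def2-SVP gave them, the barrier in electronic energy above the separated molecules in the gas phase is 49.6 kcal/mol at B3LYP-D3(BJ)/def2-SVP, 55.1 kcal/mol at B3LYP/def2-SVP, 63.3 kcal/mol at M06-2X/def2-TZVP and 61.5 kcal/mol at ωB97M-V/def2-TZVP.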